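The forecaster thought first of a dihydroxymethyl carbon shifting from one end of a three-carbon unit to the other, with no hydrogen involved. The structures drawn are the reactant `N=[C:3]=[CH:2][CH:9](O)[CH:4](O)O` and the product `[H]/N=[C:3](/[CH:2]=[CH:9]\O)[CH:4](O)O`.

What can be read off the drawings? In the reactant C4 carries two hydroxyl groups and is bonded to C9, which bears a hydroxyl group of its own. C9 is bonded to C2, and C2 is doubly bonded to C3, which is doubly bonded to nitrogen. In the product C4 is bonded to C3. So C4-C9 breaks and C4-C3 forms. C3-C2 drops to a single bond, and C9-C2 rises to a double bond. The four reacting atoms C4, C9, C2 and C3 make up a ring of four atoms at the saddle point.

How high did the forecaster expect the barrier to be? The forecaster reasoned that such a shift of a saturated carbon should be costly, because the migrating carbon could not overlap well with both ends of the three-carbon unit at once. It reasoned that two things should ease the cost. The forecaster thought that the oxygen lone pairs on C4 could stabilise positive charge there, and that the nitrogen end could take up the matching negative charge. The forecaster argued that the product should gain a conjugated chain in place of the cumulated unit, so that the step should release energy. The forecaster concluded that the barrier should be eased but should remain a demanding one.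

What did it expect of the geometry? The forecaster pictured a charge-separated bridging arrangement in which both partial bonds should be long. It reasoned that the release of energy should leave the breaking bond somewhat shorter than the forming one. The forecaster judged that this shift should be too weak to move the transition state off centre, and it guessed a central one.

What does the saddle point look like in the calculation? The calculation gives lengths of 2.33 Å for C4-C9 and 2.20 Å for C4-C3 at the transition state. For what comes next, by bond order is meant the Wiberg bond order in the IAO basis, by charge the IAO charge, at B3LYP-D3(BJ)/def2-SVP on the data set's geometries. The two partial bonds to the migrating carbon show a bond order of 0.30 for C4-C9 at the transition state and a bond order of 0.37 for C4-C3. The carbon chain beneath them shows a bond order of 1.50 for C3-C2 and a bond order of 1.25 for C9-C2. On how far each has come: C4-C9 stands at 68% of its change in bond order, and C4-C3 stands at 39% of its change in bond order. For the pair, on average the two forming and breaking bonds stand at 53% of their change in bond order. The charges that the calculation gives are 0.13 e on C4, 0.21 e on C3 and 0.17 e on C9.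

How are the energies counted? Throughout, energies are given in electronic energy at B3LYP-D3/TZVP in the gas phase, unless something else is named, and a barrier is counted from the reactant as the data set optimised it on its own. The energies are the RGD1 data set's own, at B3LYP-D3/TZVP; the set assigned the saddle point to this reaction with a trained classifier and reports no path followed from it at a DFT level; bond orders and charges are ours, at B3LYP-D3(BJ)/def2-SVP on the data set's geometries. The data set lists this step in the opposite direction: the side told here as the reactant is the one that it lists as the product, and the barrier told here is counted from the data set's own energies of the saddle point and of that side.

How high is the barrier? The calculation gives a 71.7 kcal/mol barrier in electronic energy at B3LYP-D3/TZVP in the gas phase (above the reactant as the data set optimised it on its own). Between the two sides it gives a -9.8 kcal/mol reaction energy in electronic energy at B3LYP-D3/TZVP in the gas phase (between the molecules of the two sides, each as the data set optimised it on its own). For the way back it gives a reverse barrier in electronic energy at B3LYP-D3/TZVP in the gas phase (above the product as the data set optimised it on its own) that comes to 81.5 kcal/mol.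

What became of each item? On the barrier: the blind forecast of 38.0 kcal/mol for the barrier in electronic energy at B3LYP-D3/TZVP in the gas phase (above the reactant as the data set optimised it on its own) came out 33.7 kcal/mol too low. On the place of the transition state: the blind forecast that the transition state would be central holds: the transition state is central. On the breaking bond: the blind forecast of 2.10 Å for C4-C9 at the transition state came out 0.23 Å too short. On the forming bond: the forecast of 2.20 Å for C4-C3 came out exactly right, which counts as a hit.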